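`C[c:9]1[n:8][n:1][n:2](-c2ccc(OC(F)(F)F)cc2)[n:7]1`

A: Read the ring as drawn. It has five atoms: C9, N8, N1, N2 and N7. C9 bears a methyl group. N2 bears a phenyl ring with a trifluoromethoxy group in the para position. N1, N7 and N8 bear no substituent.

B: What does the step do to that ring?

A: Here it is as drawn: `C[c:9]1[n:8][n:1][n:2](-c2ccc(OC(F)(F)F)cc2)[n:7]1>>C[C:9]#[N+:7][N-:2]c1ccc(OC(F)(F)F)cc1.[N:8]#[N:1]`. As drawn, from left to right, this step is a loss of dinitrogen from a 2,5-disubstituted tetrazole to a nitrile imine.

B: Which bonds go?

A: C9-N8 and N2-N1 break. N8 and N1 leave as dinitrogen. C9, N7 and N2 stay joined, with the methyl group on C9 and the aryl group on N2.

B: What could one foresee from the structures alone?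

A: The forecaster reasoned that the nitrile imine would be a high-energy dipole. It expected the energy to rise strongly along the path for that reason. The forecaster thought the methyl and aryl groups would change little in that picture.

B: And the two breaking bonds?

A: The forecaster mistakenly judged C9-N8 to be intrinsically weaker than N2-N1, though the nitrogen-nitrogen bond is the weaker of the two. It expected C9-N8 to stretch ahead of N2-N1 in a single event with no intermediate.

B: And the place of the saddle point?

A: The forecaster reasoned that a strongly endothermic step should have a late transition state resembling the products.

B: Then to the calculation. On what terms do we read it?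

A: Barriers are counted from the minimum at the reactant end of the path; unless something else is named they are given in electronic energy, in the gas phase, at B3LYP-D3(BJ)/def2-SVP. Bond orders are Wiberg bond orders in the IAO basis.

B: Where do C9-N8 and N2-N1 stand at the first point?

A: 1% into the stretch of the path in which the bonds change, the electronic energy at B3LYP-D3(BJ)/def2-SVP in the gas phase stands at 10.7 kcal/mol above the minimum at the reactant end of the path; C9-N8 is 1.37 Å long (bond order 1.28), N2-N1 is 1.43 Å long (1.16).

B: Do C9-N8 and N2-N1 change together or one after the other?

A: The blind forecast that C9-N8 would change before N2-N1 along the path does not hold: along the path N2-N1 changes before C9-N8. N2-N1 is half changed at 32% of the stretch of the path in which the bonds change, and C9-N8 is half changed at 55% of that stretch.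

B: Where does the transition state lie?

A: The transition state comes at 60% of that stretch. As for its place, the blind forecast that the transition state would be late holds: judged by how far the bond changes have come, the transition state is late.

B: How high is the saddle point?

A: The calculation finds a 38.3 kcal/mol barrier in electronic energy above the minimum at the reactant end of the path at B3LYP-D3(BJ)/def2-SVP in the gas phase. Beside it stands a 45.8 kcal/mol barrier in electronic energy above the minimum at the reactant end of the path at ωB97M-V/def2-TZVP//B3LYP-D3(BJ)/def2-SVP in the gas phase. On the height, the blind forecast of 42.0 kcal/mol for the barrier in electronic energy above the minimum at the reactant end of the path at B3LYP-D3(BJ)/def2-SVP in the gas phase lies 3.7 kcal/mol over the calculated value.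

B: In how many stages do the bonds change?

A: The blind forecast that the path would run in one stage holds: along the path the bonds change in one stage.

B: What do C9-N8 and N2-N1 look like beyond the transition state?

A: 74% into the stretch of the path in which the bonds change, the electronic energy at B3LYP-D3(BJ)/def2-SVP in the gas phase stands at 34.6 kcal/mol above the minimum at the reactant end of the path; C9-N8 is 2.04 Å long (bond order 0.26), N2-N1 is 2.29 Å long (0.18). The point at 74% of that stretch is not the path's end: its energy stands 17.2 kcal/mol above the minimum at the product end of the path. The calculation gives a reaction energy in electronic energy between the minima at the two ends of the path at B3LYP-D3(BJ)/def2-SVP in the gas phase that comes to 17.4 kcal/mol.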